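In the reactant `CC(C)C[C:3]#[C:9][CH2:5][O:7][S:4]C`, an isobutyl group sits on the alkyne carbon C3, and the second alkyne carbon, C9, carries the methylene carbon C5. C5 is bonded to O7, O7 is bonded to S4, and S4 bears a methyl group. The product `CC(C)C[C:3]([S@:4](C)=[O:7])=[C:9]=[CH2:5]` is an allene: C5 is a terminal methylene group, and C3 bears the isobutyl group and the sulfinyl sulfur, which also carries the methyl group and is a stereocentre, drawn with one configuration. As drawn, from left to right, this step is a [2,3]-sigmatropic rearrangement of a propargylic sulfenate to an allenyl sulfoxide. The new bond is C3-S4, at the alkyne carbon that bears the isobutyl group. C5-O7 breaks, and C5 then has only carbon and hydrogen as partners. C3-C9, a triple bond in the reactant, is a double bond in the product. C9-C5 rises to a double bond, and O7-S4 rises to a double bond. S4 has two partners in the reactant, O7 and the methyl carbon, and three in the product, where C3 is the third. At the transition state, the reacting atoms C3, C9, C5, O7 and S4 form a ring of five atoms. Electronic energies in the gas phase are used throughout; a reaction energy is the difference between the reactant and the product, each at its lowest located minimum; the two levels differ in how the energy is computed, not in the structures: the geometries are those of B3LYP-D3(BJ)/def2-SVP. The reaction energy of this step is 6.1 kcal/mol at B3LYP-D3(BJ)/def2-SVP, -5.3 kcal/mol at B3LYP-D3(BJ)/def2-TZVP; that is a shift of -11.4 kcal/mol; the reaction energy's sign turns between the two levels. In this class, with 138 steps counted, the shift has its median at -11.8 kcal/mol; -13.0 kcal/mol to -11.2 kcal/mol holds eight of ten; not among those counted, this step lies inside that span. As to a further step of the class, the estimate of the reaction energy at B3LYP-D3(BJ)/def2-TZVP is the value at B3LYP-D3(BJ)/def2-SVP less 11.8 kcal/mol, give or take 1.2 kcal/mol, that span's farthest reach from its median; that margin is on the change of level alone. Applied to this step, the rule turns 6.1 kcal/mol into -5.7 kcal/mol (less 11.8 kcal/mol); the value computed at B3LYP-D3(BJ)/def2-TZVP is -5.3 kcal/mol, 0.4 kcal/mol away, inside the margin; without the median shift the two values lie 11.4 kcal/mol apart.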